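Put yourself in the seat of somebody who has only the drawings. The forecaster thought at once of a three-atom chain closing onto a carbon-carbon double bond in a single event. Before we follow that thought, let us read the drawings ourselves.

One molecule is `[CH2:9]=[N+:5]=[N-:3]`, a methylene group joined to two nitrogens in a row. The other is `C/[CH:1]=[CH:7]/OC`, a double bond with a methoxy group at one carbon and a methyl group at the other. To fix the names, partner A is `[CH2:9]=[N+:5]=[N-:3]`, which bears N3, N5 and C9, and partner B is `C/[CH:1]=[CH:7]/OC`, which bears C1 and C7. What has to happen? C9-C1 forms and N3-C7 forms, so a ring closes. The product `CO[C@@H]1N=NC[C@H]1C` is a ring of five atoms, with the two nitrogens still side by side in it. You can follow every label in the full scheme: `[CH2:9]=[N+:5]=[N-:3].CO/[CH:7]=[CH:1]/C>>CO[C@@H:7]1[N:3]=[N:5][CH2:9][C@H:1]1C`.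

Now the reasoning from the structures alone. The forecaster reasoned that the methoxy group would push the occupied orbital of the double bond upward. It reasoned that the pairing of this orbital with the empty orbital of the three-atom chain would then be the stronger one. The forecaster argued that this pairing would bring the two carbons closer than nitrogen and carbon at the saddle point, so it expected the carbon-carbon distance to be the shorter of the two.

What about the height of the climb? The forecaster assumed that distorting so small a chain would cost little. It thought that the substituents at both alkene carbons would add something to the barrier, and that the push from the methoxy group would take part of that away again. And the place of the saddle point? The forecaster expected forming bonds that would still be long there. It judged that the ring closure would release a good deal of energy, so it expected an early transition state.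

That is what the drawings yield. Now turn to the calculation, geometry first. At the optimised saddle point the reacting atoms form a ring of five atoms, and there is a single imaginary frequency of 493i cm-1. How long is the carbon-carbon contact? The structure has C9-C1 measuring 2.20 Å at the transition state. On this distance, the forecast of 2.22 Å for C9-C1 was 0.02 Å too long, which counts as a hit. The other contact joins nitrogen to the carbon that bears the methoxy group, and here you find N3-C7 measuring 2.40 Å. The forecast of 2.45 Å for N3-C7 was 0.05 Å too long, which counts as a hit. For scale, the finished ring shows C9-C1 measuring 1.54 Å at the product end of the path and N3-C7 measuring 1.50 Å.

How far have the bonds come at that point? A word on terms: by bond order is meant the Wiberg bond order in the IAO basis, by charge the IAO charge, at B3LYP-D3(BJ)/def2-SVP. By that count C9-C1 stands at 37% of its change in bond order at the transition state, and N3-C7 stands at 28% of its change in bond order. The calculation also says that on average the two forming bonds stand at 33% of their change in bond order. As to where on the path the saddle point lies, the blind forecast that the transition state would be early holds: the saddle point is early.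

Only the energy is left. You need the convention before any figure: barriers are counted from the separated molecules; unless something else is named they are given in electronic energy, in the gas phase, at PBE0-D3(BJ)/def2-TZVP//B3LYP-D3(BJ)/def2-SVP. The ring closure comes with a -37.4 kcal/mol reaction energy in electronic energy between the separate, relaxed molecules of the two sides at PBE0-D3(BJ)/def2-TZVP//B3LYP-D3(BJ)/def2-SVP in the gas phase. And how high is the climb? With the geometry level alone you get a 17.1 kcal/mol barrier in electronic energy above the separated molecules at B3LYP-D3(BJ)/def2-SVP in the gas phase. The refined energies give an 18.1 kcal/mol barrier in electronic energy above the separated molecules at PBE0-D3(BJ)/def2-TZVP//B3LYP-D3(BJ)/def2-SVP in the gas phase. Set against that figure, the blind forecast of 14.0 kcal/mol for the barrier in electronic energy above the separated molecules at PBE0-D3(BJ)/def2-TZVP//B3LYP-D3(BJ)/def2-SVP in the gas phase was 4.1 kcal/mol too low.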